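When `[N-]=[N+]=Nc1ccc(Cl)cc1` meets `CC#CBr`, which alkyne carbon ends up on which azide nitrogen, and how high is the barrier each way?

Start with what the drawing gives you. In the azide `Clc1ccc([N:1]=[N+:7]=[N-:3])cc1` the chain of three nitrogens runs N1, N7, N3. N1 carries the chlorophenyl ring, N7 stands in the middle, and N3 is the terminal nitrogen with no substituent. In the alkyne `C[C:5]#[C:6]Br` the triple bond joins C5 and C6. C5 carries the methyl group and C6 carries the bromine.

Each end of the azide can take one end of the triple bond, and there are two ways to pair them. The first pairing, `Clc1ccc([N:1]=[N+:7]=[N-:3])cc1.C[C:5]#[C:6]Br>>C[c:5]1[n:3][n:7][n:1](-c2ccc(Cl)cc2)[c:6]1Br`, forms N1-C6 and N3-C5. It puts the bromine's carbon on the nitrogen that holds the ring, and it gives `Cc1nnn(-c2ccc(Cl)cc2)c1Br`. We call this the path of the bromo-bearing carbon at substituted nitrogen. The second pairing, `Clc1ccc([N:1]=[N+:7]=[N-:3])cc1.C[C:5]#[C:6]Br>>C[c:5]1[n:1](-c2ccc(Cl)cc2)[n:7][n:3][c:6]1Br`, forms N1-C5 and N3-C6, and it gives `C[c:5]1[c:6](Br)[n:3][n:7][n:1]1-c1ccc(Cl)cc1`. This is the path of the bromo-bearing carbon at terminal nitrogen. In each drawn product, N1, N7, N3 and the two alkyne carbons make one ring of five atoms.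

Let us hear what the structures alone might suggest. From the structures the forecaster mistook N3 for the nucleophilic end of the azide and N1 for the electrophilic end; in an azide the substituted nitrogen is the nucleophilic end and the terminal nitrogen the electrophilic one. The forecaster reasoned, also mistakenly, that lone-pair donation from the bromine would place the larger unoccupied-orbital coefficient on the remote carbon C5; such donation tends instead to place the larger coefficient of the highest occupied orbital there. The forecaster argued that N3 should therefore bond to C5 and that N1 should bond to C6. The forecaster expected that the path of the bromo-bearing carbon at substituted nitrogen would have the lower barrier.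

Barriers are counted from the separated molecules; unless something else is named they are given in electronic energy, in the gas phase, at ωB97M-V/def2-TZVP//B3LYP-D3(BJ)/def2-SVP. The blind forecast that the bromo-bearing carbon at substituted nitrogen path would have the lower barrier does not hold: the barrier in electronic energy above the separated molecules at ωB97M-V/def2-TZVP//B3LYP-D3(BJ)/def2-SVP in the gas phase on the bromo-bearing carbon at terminal nitrogen path, 21.4 kcal/mol, and that on the bromo-bearing carbon at substituted nitrogen path, 21.2 kcal/mol, are about the same.

Let us walk to each transition state in turn. Take the pairing of N1 with C6 and N3 with C5. N3-C5 at the transition state of the bromo-bearing carbon at substituted nitrogen path, 2.16 Å, is shorter than N1-C6, 2.26 Å. How far have these two bonds come? By bond order is meant the Wiberg bond order in the IAO basis, at B3LYP-D3(BJ)/def2-SVP. On that measure, N1-C6 stands at 20% of its change in bond order at the transition state of the bromo-bearing carbon at substituted nitrogen path, and N3-C5 stands at 22% of its change in bond order. N3-C5 and N1-C6 are about equally far along at the transition state of the bromo-bearing carbon at substituted nitrogen path.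

Now the other pairing, N1 with C5 and N3 with C6. N1-C5 at the transition state of the bromo-bearing carbon at terminal nitrogen path, 2.29 Å, is longer than N3-C6, 2.14 Å. Counted the same way, N1-C5 stands at 19% of its change in bond order at the transition state of the bromo-bearing carbon at terminal nitrogen path, and N3-C6 stands at 23% of its change in bond order. At the transition state of the bromo-bearing carbon at terminal nitrogen path, N3-C6 and N1-C5 are about equally far along. As for the place of these saddle points on their paths, the transition state is early in both paths.

With both saddle points in view, return to the heights. The barrier in electronic energy above the separated molecules at ωB97M-V/def2-TZVP//B3LYP-D3(BJ)/def2-SVP in the gas phase of the bromo-bearing carbon at substituted nitrogen path and that of the bromo-bearing carbon at terminal nitrogen path lie 0.2 kcal/mol apart, which counts as about the same. The bromo-bearing carbon at substituted nitrogen path and the bromo-bearing carbon at terminal nitrogen path lie too close to name a winner.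

Looking past the saddle points to the two products, the reaction energy in electronic energy between the separate, relaxed molecules of the two sides at ωB97M-V/def2-TZVP//B3LYP-D3(BJ)/def2-SVP in the gas phase on the bromo-bearing carbon at substituted nitrogen path, -72.3 kcal/mol, is higher than that on the bromo-bearing carbon at terminal nitrogen path, -74.2 kcal/mol. One further comparison of the barriers remains, and the barrier in electronic energy above the separated molecules at B3LYP-D3(BJ)/def2-SVP in the gas phase on the bromo-bearing carbon at terminal nitrogen path, 16.1 kcal/mol, and that on the bromo-bearing carbon at substituted nitrogen path, 15.3 kcal/mol, are about the same.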